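Question: which bonds change in `C[C:8]([CH3:1])=[CH:4]/[CH:7]=[N:9]/c1ccccc1Cl>>C[C:8](=[CH2:1])/[CH:4]=[CH:7]\[NH:9]c1ccccc1Cl`, and what barrier does the calculation give for this step and for a further step of its class? The bond to be made is H1-N9, and the bond to be broken is H1-C1. As drawn, from left to right, this step is a [1,5] sigmatropic shift of hydrogen from a methyl group, cis to the imine carbon and facing the lone pair of nitrogen, to the nitrogen of a 1-azadiene, giving a dienamine.

The reactant, `C[C:8]([CH3:1])=[CH:4]/[CH:7]=[N:9]/c1ccccc1Cl`, has an open chain of five reacting heavy atoms: C1, C8, C4, C7 and N9. Its double bonds are C8-C4 and C7-N9, and the single bond C4-C7 joins them. C8 carries two methyl groups: one has C1 as its carbon, with H1 and two further hydrogens, and the other is unlabelled. C4 and C7 each bear one hydrogen. N9 bears a chlorophenyl group and no hydrogen, and the chlorine stands on the ring carbon next to the one bonded to N9.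

In the product, `[CH2:1]=[C:8](C)/[CH:4]=[CH:7]\[NH:9]c1ccccc1Cl`, C1-C8 rises to a double bond, which makes C1 a methylene end, and C8-C4 drops to a single bond. C4-C7 rises to a double bond, drawn with C8 and N9 cis across it. C7-N9 drops to a single bond, and N9 now bears the former H1 beside the chlorophenyl group.

The two barriers told here count from the reactant at its lowest located minimum; in this class one molecule passes through the saddle point; all at B3LYP-D3(BJ)/def2-SVP, geometries and harmonic frequencies too, as an ideal gas at 298.15 K and 1 atm. A Gibbs free energy of activation adds to the electronic barrier the changes in zero-point energy, thermal enthalpy and, times minus the temperature, entropy. This step's barrier: 25.3 kcal/mol in electronic energy, 23.2 kcal/mol in free energy; the correction is -2.1 kcal/mol. The median of the corrections over 193 counted steps of this class is -1.8 kcal/mol; between -2.2 kcal/mol and -1.2 kcal/mol lie four of five; the step told here lies inside that range. The rule to carry over: electronic barrier less 1.8 kcal/mol gives the barrier in free energy, within 0.6 kcal/mol for at least four in five counted steps. Tried on this step: 25.3 kcal/mol with 1.8 kcal/mol taken off comes to 23.5 kcal/mol; the calculation gives 23.2 kcal/mol: 0.3 kcal/mol off, inside the margin.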